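A: Here is the step as drawn: `COC[C:1]1=[C:8](C)[N:5](C)[C:7](=[O:2])[C:4]1=O>>COC[C:1](/[C:8](C)=[N:5]/C)=[C:4]=O.[C-:7]#[O+:2]`. The forecaster reasoned that C7 would leave as a one-atom fragment carrying its oxygen.

B: What do the structures themselves give us?

A: The step drawn here, read from left to right, is a loss of carbon monoxide from a pyrrole-2,3-dione to an imidoylketene. The ring in `COC[C:1]1=[C:8](C)[N:5](C)[C:7](=[O:2])[C:4]1=O` has five atoms, C1, C8, N5, C7 and C4, with a carbonyl oxygen on C7 and another on C4. Methyl groups stand on N5 and C8, and a methoxymethyl group stands on C1. N5-C7 and C7-C4 break, so C7 departs with O2 as `[C-]#[O+]`, and C7-O2 rises to a triple bond. What stays behind is `C/[N:5]=[C:8](\C)[C:1](=[C:4]=O)COC`: N5-C8 rises to a double bond, C4-C1 rises to a double bond, and C1-C8 drops to a single bond.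

B: How did the forecaster weigh the two breaking bonds against each other?

A: The forecaster argued that C7-C4 would be long and weak as a bond between two carbonyl carbons. It reasoned that N5-C7 should resist stretching as an amide bond with partial double-bond character. The transition state should then show C7-C4 stretched far and N5-C7 only modestly elongated.

B: And where on the path did it put that structure, and at what cost?

A: The forecaster concluded that the transition state would lie central on the path, with one bond advanced and the other trailing. It judged that the step would need strong heating but no extreme conditions. The forecaster inferred a barrier to suit such heating.

B: Now the calculation. What happens to N5-C7 in the optimised structures?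

A: The calculation has an N5-C7 distance of 1.39 Å at the reactant end of the path and an N5-C7 distance of 2.11 Å at the transition state. The forecast of 1.72 Å for N5-C7 came out 0.39 Å too short.

B: And the bond between the two carbonyl carbons, C7-C4?

A: Here the optimised structures show a C7-C4 distance of 1.57 Å at the reactant end of the path and a C7-C4 distance of 2.37 Å at the transition state. The forecast of 2.05 Å for C7-C4 came out 0.32 Å too short.

B: Distances are one measure. What does the bonding look like?

A: For that, charges are IAO charges and bond orders are Wiberg bond orders in the IAO basis, at B3LYP-D3(BJ)/def2-SVP. The two breaking bonds stand at an N5-C7 bond order of 0.31 at the transition state and a C7-C4 bond order of 0.19. Around them the structure has an N5-C8 bond order of 1.72, a C1-C8 bond order of 1.11 and a C4-C1 bond order of 1.51. The departing carbonyl group carries a C7-O2 bond order of 2.32.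

B: How far along does that put each breaking bond?

A: N5-C7 has made 74% of its change in bond order, and C7-C4 has made 79% of its change in bond order. The two breaking bonds have made 76% of their change in bond order on average. As to the place of the saddle point on the path, the blind forecast that the transition state would be central does not hold: the saddle point is late.

B: How evenly do the two bonds go?

A: The structure carries a synchronicity of 0.97 at the transition state. The two bonds are more evenly broken there than in the forecast, which had one advanced and the other trailing.

B: Does anything stand between the two ends of the path?

A: The path runs in two stages through a single transition state, with no minimum between them.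

B: What do the carbons on either side of the breaking C7-C4 bond carry in charge?

A: The departing carbon has 0.38 e on C7 at the reactant end of the path and 0.15 e on C7 at the transition state. Its ring neighbour has 0.30 e on C4 at the reactant end of the path and 0.44 e on C4 at the transition state.

B: That leaves the energies.

A: For these, energies are given in electronic energy at ωB97X-D/def2-TZVP//B3LYP-D3(BJ)/def2-SVP in the gas phase, unless something else is named, and a barrier is counted from the minimum at the reactant end of the path. The step as a whole carries a reaction energy of 35.5 kcal/mol in electronic energy between the minima at the two ends of the path at ωB97X-D/def2-TZVP//B3LYP-D3(BJ)/def2-SVP in the gas phase.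

B: And how high is the climb to the saddle point?

A: On the geometries optimised at B3LYP-D3(BJ)/def2-SVP, the saddle point's and those of the minima on both sides, the barrier in electronic energy above the minimum at the reactant end of the path in the gas phase comes to 48.5 kcal/mol at B3LYP-D3(BJ)/def2-SVP, 46.2 kcal/mol at B3LYP/6-31G(d), 44.9 kcal/mol at M06-2X/6-311+G(d,p), 49.4 kcal/mol at ωB97X-D/6-311+G(d,p) and 49.2 kcal/mol at ωB97X-D/def2-TZVP. The blind forecast of 32.0 kcal/mol for the barrier in electronic energy above the minimum at the reactant end of the path at ωB97X-D/def2-TZVP//B3LYP-D3(BJ)/def2-SVP in the gas phase came out 17.2 kcal/mol too low.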